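Each molecule carries one substituent beside the atoms that react. In the azide `O=[N+]([O-])c1ccc([N:7]=[N+:4]=[N-:8])cc1`, the para-nitrophenyl group sits on N7, N4 is the central nitrogen and N8 is the terminal one, bonded to N4 alone. In the alkene `C[Se][CH:5]=[CH2:6]`, the methylseleno group sits on C5, while C6 is an unsubstituted methylene end. The ends N7 and N8 of the azide must bond to C5 and C6 of the alkene, and two pairings are possible. One joins the substituted carbon to the terminal nitrogen, as drawn in `O=[N+]([O-])c1ccc([N:7]=[N+:4]=[N-:8])cc1.C[Se][CH:5]=[CH2:6]>>C[Se][C@H:5]1[N:8]=[N:4][N:7](c2ccc([N+](=O)[O-])cc2)[CH2:6]1`: N7-C6 and N8-C5 form. The other joins the substituted carbon to the substituted nitrogen, as drawn in `O=[N+]([O-])c1ccc([N:7]=[N+:4]=[N-:8])cc1.C[Se][CH:5]=[CH2:6]>>C[Se][C@@H:5]1[N:7](c2ccc([N+](=O)[O-])cc2)[N:4]=[N:8][CH2:6]1`: N7-C5 and N8-C6 form. Both give a five-membered ring of three nitrogens and two carbons. The products differ in where the methylseleno carbon stands: `C[Se][C@@H:5]1[CH2:6][N:7](c2ccc([N+](=O)[O-])cc2)[N:4]=[N:8]1` has it bonded to N8, with C6 on the aryl-bearing nitrogen, whereas `C[Se][C@H:5]1[CH2:6][N:8]=[N:4][N:7]1c1ccc([N+](=O)[O-])cc1` has it bonded to N7 itself.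

The forecaster reasoned that the nitroaryl group would pull density out of the azide. The methylseleno group should push density into the double bond. The forecaster expected that the filled orbital of the alkene would interact chiefly with the empty orbital of the azide. The filled orbital should be concentrated on C6, and the empty orbital should be weighted toward N8. The forecaster reasoned that matching these large coefficients would bond C6 to N8 and force C5 onto N7. The other pairing would set C6 on N7 as the poorer acceptor, and that mismatch should raise its barrier. The forecaster judged that placing the methylseleno group beside the aryl-bearing nitrogen would cost something. The forecaster expected that the orbital match would outweigh this cost and leave the substituted carbon at substituted nitrogen path with the lower barrier.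

Unless the sentence names something else, read every energy as electronic energy at ωB97M-V/def2-TZVP on geometries from B3LYP-D3(BJ)/def2-SVP in the gas phase and every barrier as measured from the separated molecules. The blind forecast that the substituted carbon at substituted nitrogen path would have the lower barrier holds: the barrier in electronic energy above the separated molecules at ωB97M-V/def2-TZVP//B3LYP-D3(BJ)/def2-SVP in the gas phase on the substituted carbon at substituted nitrogen path, 19.0 kcal/mol, is lower than that on the substituted carbon at terminal nitrogen path, 20.7 kcal/mol. On the size of the gap, the blind forecast of 3.0 kcal/mol for the gap by which the substituted carbon at substituted nitrogen path would lie below the other, both barriers taken in electronic energy above the separated molecules at ωB97M-V/def2-TZVP//B3LYP-D3(BJ)/def2-SVP in the gas phase, came out 1.3 kcal/mol too large, which counts as a hit.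

Bond orders are Wiberg bond orders in the IAO basis, at B3LYP-D3(BJ)/def2-SVP. Each transition state holds the reacting atoms in a ring of five atoms. How far have the forming bonds come in each? N7-C6 has made 35% of its change in bond order at the transition state of the substituted carbon at terminal nitrogen path, and N8-C5 has made 35% of its change in bond order. Turning to the other pairing, N7-C5 has made 25% of its change in bond order at the transition state of the substituted carbon at substituted nitrogen path, and N8-C6 has made 43% of its change in bond order. At the transition state of the substituted carbon at substituted nitrogen path, N8-C6 is further along than N7-C5. As for the place of these saddle points on the path, the transition state is early in both paths.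

The substituted carbon at substituted nitrogen path is favoured over the substituted carbon at terminal nitrogen path, of the paths computed, and the barrier in electronic energy above the separated molecules at ωB97M-V/def2-TZVP//B3LYP-D3(BJ)/def2-SVP in the gas phase of the substituted carbon at substituted nitrogen path lies 1.7 kcal/mol below that of the substituted carbon at terminal nitrogen path. What separates the two transition states? Set side by side, the mean share of their change in bond order that the two forming bonds have made at the transition state of the substituted carbon at terminal nitrogen path, 35%, and that at the transition state of the substituted carbon at substituted nitrogen path, 34%, are about the same. The balance between the two forming bonds is a separate question, and here the synchronicity at the transition state of the substituted carbon at terminal nitrogen path, 0.99, is larger than that at the transition state of the substituted carbon at substituted nitrogen path, 0.74. Turning from the saddle points to the products, the reaction energy in electronic energy between the separate, relaxed molecules of the two sides at ωB97M-V/def2-TZVP//B3LYP-D3(BJ)/def2-SVP in the gas phase on the substituted carbon at substituted nitrogen path, -32.6 kcal/mol, is lower than that on the substituted carbon at terminal nitrogen path, -31.2 kcal/mol. A second pair of barriers remains: the barrier in electronic energy above the separated molecules at B3LYP-D3(BJ)/def2-SVP in the gas phase on the substituted carbon at substituted nitrogen path, 11.5 kcal/mol, is lower than that on the substituted carbon at terminal nitrogen path, 14.3 kcal/mol.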